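What happens in `[CH3:4][C:1][Br:6]>>[CH2:4]=[CH:1][Br:6]`, and what barrier does this step carry within its class?

Answer: the reacting carbon C1 carries two groups as drawn, the bromine atom Br6 and the methyl group built on C4, and those two neighbours are all that C1 has in the reactant `[CH3:4][C:1][Br:6]`. C4, the atom next to it, holds three hydrogens, and H4 is the one among them that moves. Neither structure carries a formal charge, and neither holds a ring. One molecule goes in and one comes out, built of the same atoms on both sides. As drawn, from left to right, this step is a 1,2-shift of hydrogen in a singlet carbene.

The atom that changes its place is H4, and it passes between neighbouring atoms: it starts on C4 and ends on C1, and those two carbons are directly bonded. The reacting atoms are H4, C4 and C1. The H4-C4 bond breaks, so C4 is left with two hydrogens. Br6 stays on C1, and the two other hydrogens stay on C4, so the chain of heavy atoms reads C4, C1, Br6 on both sides of the arrow. The product `[CH2:4]=[CH:1][Br:6]` is bromoethene, and what is new in it are two things: the H4-C1 bond, which forms in the same step, and C4-C1, which rises to a double bond. C1 now bears Br6 and the former H4, and C4 is a methylene end.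

Electronic energies in the gas phase, barriers from the reactant at its lowest located minimum; both levels on geometries from B3LYP-D3(BJ)/def2-SVP. Between B3LYP-D3(BJ)/def2-SVP and B3LYP-D3(BJ)/def2-TZVP this step's barrier moves by +0.5 kcal/mol: from 12.1 kcal/mol to 12.6 kcal/mol. For that change the class's median is +1.0 kcal/mol over 117 steps computed alike; eight of ten lie between +0.3 kcal/mol and +1.8 kcal/mol; this step lies inside that span. In eight of ten or more of these steps the class's median, added to the barrier at B3LYP-D3(BJ)/def2-SVP, gave the barrier at B3LYP-D3(BJ)/def2-TZVP to within 0.8 kcal/mol: on a next step of the class computed alike allow for that much. For this step too the sum came within the allowance: 13.1 kcal/mol, 0.5 kcal/mol from its barrier at B3LYP-D3(BJ)/def2-TZVP; taken as it is, the barrier at B3LYP-D3(BJ)/def2-SVP misses that at B3LYP-D3(BJ)/def2-TZVP by 0.5 kcal/mol; this step is itself among the 117 steps counted.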